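`CC(C)[C:5](=O)[C:9](C)(N)[CH3:8]`

A ring of four atoms, C5, H8, C8 and C9, carries the bond changes at the saddle point of `CC(C)[C:5](=O)[C:9](C)(N)[CH3:8]>>C[C:9](N)=[CH2:8].CC(C)[CH:5]=O`. On the left stands one molecule. C5 is a carbonyl carbon that bears an isopropyl group and is joined to C9, and C9 bears an amino group, a methyl group and the methyl carbon C8, to which H8 is attached. On the right stand two molecules. C5-H8 forms, C8-H8 breaks and C9-C5 breaks, so the carbonyl carbon leaves with H8 as an aldehyde. C9-C8 rises to a double bond, and C9 keeps its amino group and its remaining methyl group.

The saddle point and the minima on both sides were optimised at B3LYP-D3(BJ)/def2-SVP, and every other level in this discussion is a single point on those geometries. The case is narrow: four levels, one saddle point, and no ranking of the levels. Two questions are open. How far does the barrier differ from level to level, and in which direction does each change of level shift it?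

For what follows, barriers are counted from the minimum at the reactant end of the path; unless something else is named they are given in electronic energy, in the gas phase, at B3LYP-D3(BJ)/def2-SVP. The shifts come before the barriers, beginning with the dispersion term of the geometry's own level. At B3LYP-D3(BJ)/def2-SVP, in electronic energy, the D3(BJ) dispersion term moves the barrier, counted from the minimum at the reactant end of the path, by 0.1 kcal/mol, which counts as about the same. The next level brings another functional and another basis set. In electronic energy in the gas phase, the change from B3LYP-D3(BJ)/def2-SVP to M06-2X/def2-TZVP//B3LYP-D3(BJ)/def2-SVP raises the barrier, counted from the minimum at the reactant end of the path, by 1.6 kcal/mol. The remaining level keeps that basis set and takes a third functional. In electronic energy in the gas phase, the change from B3LYP-D3(BJ)/def2-SVP to ωB97M-V/def2-TZVP//B3LYP-D3(BJ)/def2-SVP raises the barrier, counted from the minimum at the reactant end of the path, by 2.4 kcal/mol.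

The barriers themselves stand in the same order of levels. On the geometries optimised at B3LYP-D3(BJ)/def2-SVP, the saddle point's and those of the minima on both sides, the barrier in electronic energy above the minimum at the reactant end of the path in the gas phase comes to 79.2 kcal/mol at B3LYP-D3(BJ)/def2-SVP, 79.1 kcal/mol at B3LYP/def2-SVP, 80.7 kcal/mol at M06-2X/def2-TZVP and 81.5 kcal/mol at ωB97M-V/def2-TZVP.

Now the reaction energies, in that order again, for the same two minima. The geometry's own level returns a 16.9 kcal/mol reaction energy in electronic energy between the minima at the two ends of the path at B3LYP-D3(BJ)/def2-SVP in the gas phase. Next in the order stands a 15.0 kcal/mol reaction energy in electronic energy between the minima at the two ends of the path at B3LYP/def2-SVP//B3LYP-D3(BJ)/def2-SVP in the gas phase. The third entry is a 19.1 kcal/mol reaction energy in electronic energy between the minima at the two ends of the path at M06-2X/def2-TZVP//B3LYP-D3(BJ)/def2-SVP in the gas phase. The order closes with a 20.2 kcal/mol reaction energy in electronic energy between the minima at the two ends of the path at ωB97M-V/def2-TZVP//B3LYP-D3(BJ)/def2-SVP in the gas phase.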